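At the reactant end of the path, before any bond has started to change, there are two molecules, and the step as drawn takes them to one: `[CH:4]#[N+:1][CH2-:9].C[C:6]#[C:3]c1cccnc1>>C[C:6]1=[C:3](c2cccnc2)[CH:4]=[N:1][CH2:9]1`.

The step drawn here, read from left to right, is a 1,3-dipolar cycloaddition of a nitrile ylide to an alkyne.

What is the molecule on the left? It is the nitrile ylide `[CH:4]#[N+:1][CH2-:9]`, a chain of three heavy atoms. C4 stands at one end and carries one hydrogen. N1 stands in the middle, carries no hydrogen and bears the formal positive charge. C9 stands at the other end, a methylene end with the formal negative charge.

And its partner? It is the alkyne `C[C:6]#[C:3]c1cccnc1`, whose triple bond joins C3 and C6. C6 bears a methyl group. C3 bears a pyridine ring, attached through a ring carbon that is separated from the ring nitrogen by one further carbon. The two ends of the alkyne thus carry different groups, and neither end carries a hydrogen.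

Which atoms of the two molecules meet? Two bonds form. C4-C3 is a new bond between the hydrogen-bearing end of the ylide and the alkyne carbon with the pyridine ring. C9-C6 is a new bond between the methylene end of the ylide and the alkyne carbon with the methyl group.

Does anything break? Neither molecule loses an atom, and no bond is drawn as broken. C3-C6 drops to a double bond, and so does N1-C4.

What stands at the product end? Both ends of the ylide are now joined through the alkyne, so a ring closes. The product `C[C:6]1=[C:3](c2cccnc2)[CH:4]=[N:1][CH2:9]1` holds a ring of five atoms. Going round it, one meets C6, C3, C4, N1 and C9, and C9 is bonded back to C6. C6 keeps its methyl group, and C9 stands beside it in the ring with its two hydrogens. C3 keeps its pyridine ring and has C4 on one side and C6 on the other. C4 keeps its hydrogen. The product is drawn with no formal charges.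

At B3LYP-D3(BJ)/def2-SVP in the gas phase: electronic energies, counted from the complex of the two partners; a bond's progress is the share made of its change in Wiberg bond order between the path's two ends.

The step has a barrier of 15.0 kcal/mol and a reaction energy of -83.5 kcal/mol.

The saddle point has C4-C3 at 2.50 Å (bond order 0.18) and C9-C6 at 2.38 Å (bond order 0.24).

The 94 steps of its class, computed alike, have a median of 18% for how far the two forming bonds have come at the saddle point, and eight of ten lie between 15% and 20%; here it is 20% on the mean: this step lies at the upper edge of that span, within a point of its end.

Of these steps the half with a reaction energy of -88.7 kcal/mol or under has its saddle points at a median of 17%, the other half at 19%: in this class the bonds have come less far at the saddle points of the more downhill steps; this step is of the less downhill half.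

Three classes, computed alike and ordered by their median reaction energies, each with that median and, behind it, the median of how far the bonds have come at its saddle points: this step's own class, 94 steps: -88.7 kcal/mol, 18%; 138 steps of the kind a transfer of two hydrogens from formic acid to a carbonyl group, drawn as one step: -16.9 kcal/mol, 42%; 77 steps of the kind a 1,5-electrocyclisation of a vinyldiazo compound to a 3H-pyrazole: -3.9 kcal/mol, 41%.

In this step's class the bonds have come within 3 points of the class's median in eight of ten or more of the steps: so much to allow for on a next step of the class; less far the more downhill that next step is. At the more reliable ωB97M-V/def2-TZVP the median reaction energy for the 1,5-electrocyclisation of a vinyldiazo compound to a 3H-pyrazole would be about -11 kcal/mol in place of -3.9 kcal/mol.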